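Start with what the drawing itself tells. The reactant is `[H]/N=[C:4](/N)[N:8](C)[N:9]=[CH2:7]`. Its carbon C4 carries an imino nitrogen, an amino nitrogen and N8. N8 also holds a methyl group and is tied to N9, and N9 is drawn with a double bond to the methylene carbon C7. The product is `[H]/N=[C:4](/N)[N+:9](=[CH2:7])[N-:8]C`. Here C4 sits on N9, which now bears a formal positive charge and is still drawn with its double bond to C7, while N8 keeps its methyl group and bears a formal negative charge. So the amidine carbon moves from one nitrogen to the neighbouring one. C4-N9 forms, N8-C4 breaks, and the bond between the two nitrogens stays in place as drawn.

How high is the barrier of such a shift? Nothing in the drawing says. Before a calculation of this reaction is consulted, what else can be leaned on? A set of related reactions, provided it is clear what relates them and how many were counted.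

The members of the class share this much: C4-N9 forms, N8-C4 breaks, and C7-N9 changes its bond order, from one reactant molecule, in the RGD1 data set, computed anew at B3LYP-D3(BJ)/def2-SVP. Nothing else is shared by rule. The numbers of the class are counted over 38 of the reactions of this class from the RGD1 data set that we have computed anew, each with a path of our own that joins its two ends.

An energy is now needed, and an energy means nothing until its convention is fixed: unless something else is named, an energy here is an electronic energy at ωB97M-V/def2-TZVP on geometries from B3LYP-D3(BJ)/def2-SVP in the gas phase, and a barrier is counted from the minimum at the reactant end of the path.

The sceptic's next question concerns the tool and not yet the molecule. How close does this way of estimating come when it is tried on reactions whose barriers are in hand? The test over the counted reactions yields a mean absolute error of 16.0 kcal/mol for the card's own estimate of the barrier in electronic energy (the median of the other members), each member left out in turn. That figure stays in mind for whatever comes next.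

Where does the set itself lie? Its anchor is a median barrier of the class of 57.8 kcal/mol in electronic energy above the minimum at the reactant end of the path. How wide is the spread around it? At one end stands a 10th-percentile barrier of the class of 24.8 kcal/mol. At the other end stands a 90th-percentile barrier of the class of 72.7 kcal/mol. And the energy change across the path? The set shows a median reaction energy of the class of 20.4 kcal/mol in electronic energy.

What does this say for the reaction in hand, and how did that stand up? In the event, the class card's estimate of 57.2 kcal/mol for the barrier in electronic energy above the minimum at the reactant end of the path at ωB97M-V/def2-TZVP//B3LYP-D3(BJ)/def2-SVP in the gas phase, made without this reaction, came out 13.9 kcal/mol too low.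

The estimate is a statistic borrowed from relatives; the reaction's own saddle point is another matter. For this shift of C4 the calculation finds a barrier of 71.1 kcal/mol in electronic energy above the minimum at the reactant end of the path at ωB97M-V/def2-TZVP//B3LYP-D3(BJ)/def2-SVP in the gas phase. Between the two ends of the path it yields a reaction energy of 30.2 kcal/mol in electronic energy between the minima at the two ends of the path at ωB97M-V/def2-TZVP//B3LYP-D3(BJ)/def2-SVP in the gas phase.

What does the saddle point look like? A word on progress needs its own convention: bond orders are Wiberg bond orders in the IAO basis, at B3LYP-D3(BJ)/def2-SVP. By that count, the transition state is late, and C4-N9 and N8-C4 are about equally far along at the transition state.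

The lengths remain. What do the related saddle points offer for the two bonds? They show a median C4-N9 length of 1.72 Å at the transition states of the class and a 90th-percentile N8-C4 length of 2.02 Å. Can the same borrowing be tried on distances? For the forming bond, the class card's estimate of 1.73 Å for C4-N9 at the transition state, made without this reaction, came out 0.07 Å too long. For the breaking bond, the class card's estimate of 1.74 Å for N8-C4 at the transition state, made without this reaction, came out 0.13 Å too short. At this reaction's own optimised saddle point, N8-C4 at the transition state, 1.87 Å, is longer than C4-N9, 1.66 Å.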